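Two reactions: `C[N+:2](=[CH2:4])[N-:1]C(=O)C(F)(F)F.Clc1cccc([C:6]#[CH:3])c1>>C[N:2]1[CH2:4][CH:3]=[C:6](c2cccc(Cl)c2)[N:1]1C(=O)C(F)(F)F` and `COC(=O)[N-:1][N+:2](C)=[CH2:4].Clc1cccc([C:6]#[CH:3])c1>>COC(=O)[N:1]1[N:2](C)[CH2:4][CH:3]=[C:6]1c1cccc(Cl)c1`.

The pair shown is made of two reactions of a single class: each time, from left to right as drawn, a 1,3-dipolar cycloaddition of an azomethine imine to an alkyne.

A single group separates the two drawings: the trifluoromethyl member has a trifluoromethyl group where the methoxy member has a methoxy group. The left-hand side of each reaction holds two molecules. One is the azomethine imine, a chain of the three atoms C4, N2 and N1: C4 is a methylene end doubly bonded to N2, N2 bears a methyl group and a formal positive charge, and N1 bears a formal negative charge and a carbonyl group. The other is a terminal alkyne, with a triple bond between C3, which carries hydrogen, and C6, which carries the chlorophenyl ring. The right-hand side of each reaction holds one molecule, built on a five-membered ring of N1, N2, C4, C3 and C6. It has two bonds that the left-hand side lacks: C4-C3 forms, and N1-C6 forms. The double bond C4-N2 drops to a single bond, the triple bond C3-C6 stands as a double bond in the ring, and both formal charges are gone. The changed group sits on the carbonyl carbon, and that carbon is next to N1, on the left-hand side and on the right-hand side alike.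

Reactants and products keep the structures optimised at B3LYP-D3(BJ)/def2-SVP, at whichever level their energy is computed; the reaction energies compared are electronic ones, for the gas phase; two reaction energies within 1.0 kcal/mol of each other are too close to call; otherwise the more negative one is named as the lower; right-hand side less left-hand side, taken between the separate, relaxed molecules of the two sides: that is either member's reaction energy. The trifluoromethyl member's reaction energy at B3LYP-D3(BJ)/def2-SVP amounts to -59.8 kcal/mol, the methoxy member's to -66.4 kcal/mol: the methoxy member is lower in reaction energy by 6.6 kcal/mol. The trifluoromethyl member has a reaction energy of -50.5 kcal/mol at B3LYP-D3(BJ)/def2-TZVP, the methoxy member one of -57.3 kcal/mol: the methoxy member is lower in reaction energy by 6.8 kcal/mol. The difference, the methoxy member's reaction energy less the trifluoromethyl member's, is what a formal exchange would cost or give: the methoxy member's reaction forwards together with the trifluoromethyl member's backwards. Putting B3LYP-D3(BJ)/def2-TZVP in place of B3LYP-D3(BJ)/def2-SVP shifts the trifluoromethyl member's reaction energy by +9.3 kcal/mol and the methoxy member's by +9.1 kcal/mol; that takes the difference from -6.6 kcal/mol to -6.8 kcal/mol: a change of 0.2 kcal/mol. In this class, where 263 pairs of 257 reactions are counted, a pair's difference changes by a median of 0.4 kcal/mol, against 9.1 kcal/mol for a reaction energy alone, both as sizes; in eight pairs out of ten the change is 0.8 kcal/mol or less; for the 197 pairs that can be ranked at B3LYP-D3(BJ)/def2-SVP, the ranking at B3LYP-D3(BJ)/def2-TZVP is the same in 189, reversed in none and too close to call in 8; the pairs counted for the class include this pair. If a pair is a new one of this class, estimate the difference at B3LYP-D3(BJ)/def2-TZVP by the one at B3LYP-D3(BJ)/def2-SVP; eight times out of ten the two lie within 0.8 kcal/mol; in 189 of the 197 ranked pairs the lower member stays the same; single reaction energies are shifted at least twice as much, 9.1 kcal/mol against 0.4 kcal/mol in the median; the 0.8 kcal/mol reflects how the differences scatter, not how accurate either level is. The rule, applied to this pair, misses by 0.2 kcal/mol, within the 0.8 kcal/mol allowed; at B3LYP-D3(BJ)/def2-SVP as at B3LYP-D3(BJ)/def2-TZVP, the lower reaction energy belongs to the methoxy member.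

How often such an estimate holds was counted on some computed cases of the class; for further cases it may hold less often.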